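The drawing `C=C[N:8]=[N+:5]=[N-:6].C1CC[C:9](=[CH2:2])C1>>C=C[N:8]1[N:5]=[N:6][CH2:2][C:9]12CCCC2` puts a vinyl group on N8 of the azide, while C9 of the alkene carries two carbons of a cyclopentane ring and C2 is a methylene end with two hydrogens. As drawn, from left to right, this step is a 1,3-dipolar cycloaddition of an azide to an alkene. The left side holds vinyl azide, whose three nitrogens run N8, N5, N6 in a chain, with a formal positive charge on N5 and a formal negative charge on N6, and methylenecyclopentane, whose double bond joins C9 to C2. N6 is the terminal atom of the chain and carries no substituent. The right side holds one neutral molecule, a spiro compound. Two bonds are new there: N8-C9 forms, and N6-C2 forms. N8-N5 drops to a single bond, and C9-C2 drops to a single bond. A new five-membered ring runs through N8, N5, N6, C2 and C9. C9 is the spiro atom, bonded to N8, to C2 and to the two ring carbons of the carbocycle. N8 is bonded to N5, to C9 and to the vinyl group. Reaction energies are differences between the separate, relaxed molecules of the two sides; both levels are run on one set of geometries, from B3LYP-D3(BJ)/def2-SVP; electronic energies in the gas phase are used throughout. At B3LYP/def2-SVP this step's reaction energy is -21.1 kcal/mol; at B3LYP-D3(BJ)/def2-SVP it is -29.5 kcal/mol: the reaction energy shifts by -8.4 kcal/mol. Within the class, over 636 counted steps, the same change of level shifts the reaction energy by -7.5 kcal/mol in the median, by -9.2 kcal/mol to -6.0 kcal/mol in eight of ten; among those counted, this step lies inside that span. As to a further step of the class, the reaction energy at B3LYP-D3(BJ)/def2-SVP is estimated as the one at B3LYP/def2-SVP less 7.5 kcal/mol, with a margin of 1.7 kcal/mol, as far as that span reaches from the median; what the margin covers is the shift's spread among the counted steps, not the error of either level. Applied to this step, the rule turns -21.1 kcal/mol into -28.6 kcal/mol (less 7.5 kcal/mol); at B3LYP-D3(BJ)/def2-SVP the calculation gives -29.5 kcal/mol; the difference, 0.9 kcal/mol, is inside the margin.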